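Which bonds have to be made and which broken, and between which labelled atoms? You can read that off the reaction as drawn, `C[B:1](C)[C@@H:7]1[CH:9]=[CH:3][CH:8]=[C:6]1F>>C[B:1](C)[C@:6]1(F)[CH:7]=[CH:9][CH:3]=[CH:8]1`. The step drawn here, read from left to right, is a [1,5]-sigmatropic shift of a boryl group around a cyclopentadiene ring.

Start with boron. B1 carries two methyl groups, and its third bond runs to C7 in the reactant, `C[B:1](C)[C@@H:7]1[CH:9]=[CH:3][CH:8]=[C:6]1F`. That third bond is the one you lose: B1-C7 breaks. B1-C6 forms in its place. The two methyl groups stay on B1 from left to right.

What sits at the two ring carbons involved? In the reactant, C7 is a saturated ring carbon: it bears B1, one hydrogen and its two ring neighbours, C6 and C9. C6 bears fluorine and has a double bond to C8. These two carbons are neighbours, and the ring bond between them is drawn single on both sides of the arrow. No ring opens or closes here: the same five carbon atoms make up the ring on both sides.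

And the double bonds? The reactant has one between C9 and C3 and one between C8 and C6. C3-C9 drops to a single bond, and C6-C8 drops to a single bond. C7-C9 rises to a double bond, and C8-C3 rises to a double bond.

What is new in the product, `C[B:1](C)[C:6]1(F)[CH:7]=[CH:9][CH:3]=[CH:8]1`? Its saturated ring carbon is now C6, bearing both fluorine and B1, and outside the ring C7 bears hydrogen alone.

Both barriers are electronic energies in the gas phase, counted from the reactant at its lowest located minimum, on geometries from B3LYP-D3(BJ)/def2-SVP. +1.1 kcal/mol: by so much this step's barrier moves from B3LYP-D3(BJ)/def2-SVP, 11.6 kcal/mol, to B3LYP-D3(BJ)/def2-TZVP, 12.7 kcal/mol. The class's own record, 44 steps computed alike: a median move of +0.7 kcal/mol, eight of ten from +0.3 kcal/mol to +0.8 kcal/mol: this step lies over the upper end of that span. For a next step of this class computed alike: add the class's median to the barrier at B3LYP-D3(BJ)/def2-SVP and allow for 0.4 kcal/mol: in eight of ten or more of these steps the sum lay that near the barrier at B3LYP-D3(BJ)/def2-TZVP. This step's own sum, 12.3 kcal/mol, misses its barrier at B3LYP-D3(BJ)/def2-TZVP by 0.4 kcal/mol: within the allowance; that allowance is the span's longer side: a step can lie beyond the nearer end of the span and within the allowance; without the median added the miss is 1.1 kcal/mol; this step is one of the 44 steps counted.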